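At the reactant end of the path stands the open-chain diazo compound `[CH2:3]=[CH:5][C:6](CC)=[N+:2]=[N-:8]`. The carbon C6 carries three groups: an ethyl group, a vinyl group made up of C5 and the terminal methylene carbon C3, and the diazo unit, in which N2 bears the formal positive charge and N8 the formal negative charge. N2 is bonded to C6 and N8, and N8 has no other neighbour. Read from C3, the atoms C3, C5, C6, N2 and N8 form an unbranched row of five, with C3 and N8 at its two ends. The reaction as drawn joins those two ends: `CC[C:6]([CH:5]=[CH2:3])=[N+:2]=[N-:8]>>CC[C:6]1=[CH:5][CH2:3][N:8]=[N:2]1`. The step drawn here, read from left to right, is a 1,5-electrocyclisation of a vinyldiazo compound to a 3H-pyrazole.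

The drawn product holds a five-membered ring, and the ethyl group stands outside it as the only substituent. C3-N8 is the one new bond, and no bond breaks. Around the ring the drawn bonds shift: C3-C5 drops to a single bond, C5-C6 rises to a double bond, and C6-N2 drops to a single bond. C5 sits between C3 and C6 in both structures, and C3 remains a methylene carbon.

By bond order is meant the Wiberg bond order in the IAO basis, by charge the IAO charge. What follows is electronic energy at B3LYP-D3(BJ)/def2-SVP in the gas phase wherever nothing else is named, with each barrier counted from the minimum at the reactant end of the path. The atoms to look at along the path are the two ends of the row, C3 and N8. 3% into the stretch of the path in which the bonds change, the electronic energy at B3LYP-D3(BJ)/def2-SVP in the gas phase stands at 13.5 kcal/mol above the minimum at the reactant end of the path; C3-N8 is 2.59 Å long (bond order 0.14). Where along this stretch does the transition state lie? The transition state lies at 40% of the stretch of the path in which the bonds change. Judged by how far the bond changes have come, the transition state is early. What height does the path reach at that saddle point? The calculation gives a barrier of 24.0 kcal/mol in electronic energy above the minimum at the reactant end of the path at B3LYP-D3(BJ)/def2-SVP in the gas phase. Beside it stands a barrier of 23.9 kcal/mol in electronic energy above the minimum at the reactant end of the path at ωB97M-V/def2-TZVP//B3LYP-D3(BJ)/def2-SVP in the gas phase. How many stages does the path have? The path has a single stage. At which position in the stretch does the new bond C3-N8 reach the middle of its change? C3-N8 reaches half of its change at 48% of the stretch of the path in which the bonds change. C3-N8 remains the bond to look at, in the ring that links its two atoms through C5, C6 and N2. 49% into the stretch of the path in which the bonds change, the electronic energy at B3LYP-D3(BJ)/def2-SVP in the gas phase stands at 22.9 kcal/mol above the minimum at the reactant end of the path; C3-N8 is 2.13 Å long (bond order 0.57). At 49% of that stretch the path is not yet at its end: the energy there lies 32.2 kcal/mol above the minimum at the product end of the path. The step has a reaction energy in electronic energy between the minima at the two ends of the path at B3LYP-D3(BJ)/def2-SVP in the gas phase that comes to -9.3 kcal/mol. For steps of this kind the more reliable ωB97M-V/def2-TZVP puts the reaction energy about 7 kcal/mol lower than B3LYP-D3(BJ)/def2-SVP does, which would make it about -16 kcal/mol for this step.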